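`Clc1ccc[c:5]([S@@+:1]([CH2-:7])[CH2:8][CH3:6])c1`

Take the bonds H6-C7, H6-C6 and C8-S1, the ones to be made and broken, and find them in the reaction as drawn: `Clc1ccc[c:5]([S@@+:1]([CH2-:7])[CH2:8][CH3:6])c1>>Clc1ccc[c:5]([S:1][CH3:7])c1.[CH2:8]=[CH2:6]`. The step drawn here, read from left to right, is an alpha',beta elimination of a free sulfonium ylide over five centres, the ylide carbon taking the beta hydrogen, giving an alkene and a sulfide. What is the reactant, then? It is `[CH2-:7][S@@+:1]([CH2:8][CH3:6])[c:5]1cccc(Cl)c1`, a neutral molecule with formal charges on two neighbouring atoms: S1 bears the plus, and C7, a methylene carbon, bears the minus. What else sits on S1? You see three carbons on it: C7, the ring carbon C5, and C8 of an ethyl group. C5 belongs to a benzene ring with a chlorine in the meta position. In the ethyl group, C8 is the methylene carbon and C6 the methyl end, and H6 is one of the three hydrogens on C6. Which bonds change? H6-C7 forms and H6-C6 breaks. C8-S1 breaks too, and C6-C8 rises to a double bond. What do you have at the end? The products are ethene, `[CH2:8]=[CH2:6]`, and the sulfide `[CH3:7][S:1][c:5]1cccc(Cl)c1`, where C7 is a methyl carbon carrying the former H6 and S1, neutral, bears two carbons. Both barriers count from the reactant at its lowest located minimum, at B3LYP-D3(BJ)/def2-SVP in the gas phase, with geometries and harmonic frequencies of that level; in this class one molecule passes through the saddle point. To the electronic barrier is added the change in zero-point energy, the energy that a molecule's vibrations keep even at absolute zero. The correction of -2.3 kcal/mol carries this step's electronic barrier, 12.3 kcal/mol, to the barrier with zero-point energy, 10.0 kcal/mol. 62 steps counted for the class: a median correction of -2.2 kcal/mol, four in five between -2.4 kcal/mol and -1.9 kcal/mol; this step's correction lies inside that range. To estimate a further step of this class, take 2.2 kcal/mol off its electronic barrier and expect to be within 0.3 kcal/mol, as for at least four in five counted steps. Here: 12.3 kcal/mol less 2.2 kcal/mol leaves 10.1 kcal/mol, against 10.0 kcal/mol computed: 0.1 kcal/mol apart, inside the margin. B3LYP-D3(BJ)/def2-SVP puts this step's electronic barrier too low: on the same geometries ωB97M-V/def2-TZVP gives 20.7 kcal/mol.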